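The 1,3-dioxolan-2-yl member: `C[C:3]1=[C:8](C2OCCO2)[CH2:1][S:7](=O)(=O)[CH2:2]1>>C[C:3]([C:8](C1OCCO1)=[CH2:1])=[CH2:2].O=[S:7]=O`

The fluoro member: `C[C:3]1=[C:8](F)[CH2:1][S:7](=O)(=O)[CH2:2]1>>C[C:3]([C:8](F)=[CH2:1])=[CH2:2].O=[S:7]=O`

One class holds both reactions shown: taken from left to right as drawn, either one is a cheletropic loss of sulfur dioxide from a 3-sulfolene to a diene.

Both the 1,3-dioxolan-2-yl member and the fluoro member have one molecule on the left-hand side: a five-membered ring of S7, C1, C8, C3 and C2, with a double bond between C3 and C8 and two oxygen atoms on S7. The right-hand side of each holds two separate molecules: sulfur dioxide, made up of S7 and its two oxygen atoms, and an open-chain diene with the carbon chain C1, C8, C3, C2. The bonds C1-S7 and C2-S7 are gone on the right-hand side. C1-C8 and C3-C2 each rise to a double bond, and C8-C3 drops to a single bond. The one group that differs stands on C8, an atom whose bonds change, on both sides. In the 1,3-dioxolan-2-yl member it is a five-membered ring with two oxygen atoms, joined to C8 through the ring carbon between those oxygens; in the fluoro member it is a fluorine atom. On the left-hand side the group sits on a ring atom next to C1, the atom bonded to S7. On the right-hand side it sits on an inner carbon of the diene, next to the methylene end C1 and to C3.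

The four reaction energies are electronic energies, computed for the gas phase; the four numbers rest on the structures optimised at B3LYP-D3(BJ)/def2-SVP; two reaction energies within 1.0 kcal/mol of each other are too close to call; otherwise the more negative one is named as the lower; both reaction energies are defined alike: the difference between the separate, relaxed molecules of the two sides, with the left-hand side subtracted.

For the reaction energy at M06-2X/def2-TZVP the calculation returns 18.8 kcal/mol for the 1,3-dioxolan-2-yl member and 14.3 kcal/mol for the fluoro member; the fluoro member's reaction energy is the lower of the two, by 4.5 kcal/mol.

The 1,3-dioxolan-2-yl member has a reaction energy of 20.2 kcal/mol at ωB97M-V/def2-TZVP, the fluoro member one of 15.1 kcal/mol: the fluoro member is lower in reaction energy by 5.1 kcal/mol.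

Subtracting the 1,3-dioxolan-2-yl member's reaction energy from the fluoro member's gives the energy of a formal exchange: the fluoro member's reaction forwards, the 1,3-dioxolan-2-yl member's backwards.

Putting ωB97M-V/def2-TZVP in place of M06-2X/def2-TZVP shifts the 1,3-dioxolan-2-yl member's reaction energy by +1.4 kcal/mol and the fluoro member's by +0.8 kcal/mol; the difference was -4.5 kcal/mol and becomes -5.1 kcal/mol: a change of 0.6 kcal/mol.

In this class, where 397 pairs of 293 reactions are counted, 0.2 kcal/mol is the median size of a difference's change, 0.9 kcal/mol that of a reaction energy's shift; in eight pairs out of ten the change is 0.5 kcal/mol or less; for the 300 pairs that can be ranked at M06-2X/def2-TZVP, the ranking at ωB97M-V/def2-TZVP is the same in 285, reversed in none and too close to call in 15; that count includes this pair.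

Given a further pair from this class, carry the difference at M06-2X/def2-TZVP over unchanged; eight times out of ten the difference at ωB97M-V/def2-TZVP lies within 0.5 kcal/mol of that; in 285 of the 300 ranked pairs the lower member stays the same; single reaction energies are shifted at least twice as much, 0.9 kcal/mol against 0.2 kcal/mol in the median; whether either level is right in itself, these counts do not say.

In this pair the difference changes by 0.6 kcal/mol, outside the rule's 0.5 kcal/mol; and the fluoro member keeps the lower reaction energy from M06-2X/def2-TZVP to ωB97M-V/def2-TZVP.

How often such an estimate holds was counted on some computed cases of the class; for further cases it may hold less often.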